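I start with the step as drawn: `C[C:8]([CH+]/[CH:2]=[CH:6]/C)=[CH2:5]>>C[C+:8]1C=[CH:2][C@@H:6](C)[CH2:5]1`. C6 carries a methyl group and one hydrogen. C5 is a methylene end. C8, its neighbour, carries the other methyl group. The formal positive charge stands on the carbon between C8 and C2. On the right, that charge stands on C8. The product holds a five-membered ring. C5-C6 forms. C5-C8 drops to a single bond. C2-C6 drops to a single bond. The bond from C2 to the carbon between C8 and C2 rises to a double bond. The step drawn here, read from left to right, is a 4 pi electrocyclic ring closure of a pentadienyl cation.

Now my questions. How high is the barrier of this closure? What happens to that number when I change the kind of energy? What happens when I change the level on the same geometries?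

I fix my convention now: barriers are counted from the reactant at its lowest located minimum; unless something else is named they are given in electronic energy, in the gas phase, at ωB97M-V/def2-TZVP//B3LYP-D3(BJ)/def2-SVP. For this ring closure the calculation finds a 10.2 kcal/mol barrier in electronic energy above the reactant at its lowest located minimum at ωB97M-V/def2-TZVP//B3LYP-D3(BJ)/def2-SVP in the gas phase. That is my starting number.

I go through the kinds of energy one at a time. My first stop puts the closure at a 9.6 kcal/mol barrier in electronic energy with zero-point energy above the reactant at its lowest located minimum at ωB97M-V/def2-TZVP//B3LYP-D3(BJ)/def2-SVP in the gas phase. Going from electronic energy to electronic energy with zero-point energy at B3LYP-D3(BJ)/def2-SVP in the gas phase moves the barrier, counted from the reactant at its lowest located minimum, by 0.6 kcal/mol, which counts as about the same. At my next stop I have a 9.0 kcal/mol barrier in enthalpy above the reactant at its lowest located minimum at ωB97M-V/def2-TZVP//B3LYP-D3(BJ)/def2-SVP in the gas phase. Going from electronic energy to enthalpy at B3LYP-D3(BJ)/def2-SVP in the gas phase lowers the barrier, counted from the reactant at its lowest located minimum, by 1.2 kcal/mol.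

Next comes the activation quantity that enters the rate constant of the step: the difference between the saddle point and the reactant at a given temperature and pressure, with thermal motion counted in. The harmonic treatment puts the closure at a 10.0 kcal/mol barrier in free energy (harmonic, 1 atm) above the reactant at its lowest located minimum at ωB97M-V/def2-TZVP//B3LYP-D3(BJ)/def2-SVP in the gas phase. Going from electronic energy to free energy (harmonic, 1 atm) at B3LYP-D3(BJ)/def2-SVP in the gas phase moves the barrier, counted from the reactant at its lowest located minimum, by 0.2 kcal/mol, which counts as about the same. Low modes are my next setting. Their treatment gives a 10.2 kcal/mol barrier in free energy (low modes after Grimme, 1 atm) above the reactant at its lowest located minimum at ωB97M-V/def2-TZVP//B3LYP-D3(BJ)/def2-SVP in the gas phase. Going from electronic energy to free energy (low modes after Grimme, 1 atm) at B3LYP-D3(BJ)/def2-SVP in the gas phase moves the barrier, counted from the reactant at its lowest located minimum, by 0.0 kcal/mol, which counts as about the same. The standard state comes last. With it changed, the harmonic treatment gives a 10.0 kcal/mol barrier in free energy (harmonic, 1 M) above the reactant at its lowest located minimum at ωB97M-V/def2-TZVP//B3LYP-D3(BJ)/def2-SVP in the gas phase, and the low-mode treatment gives a 10.2 kcal/mol barrier in free energy (low modes after Grimme, 1 M) above the reactant at its lowest located minimum at ωB97M-V/def2-TZVP//B3LYP-D3(BJ)/def2-SVP in the gas phase.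

Now I keep the geometries and change the level. Keeping the structures of the saddle point and of the minima on both sides as B3LYP-D3(BJ)/def2-SVP gave them, the barrier in electronic energy above the reactant at its lowest located minimum in the gas phase is 12.4 kcal/mol at B3LYP-D3(BJ)/def2-SVP, 13.8 kcal/mol at B3LYP/6-31G(d), 12.1 kcal/mol at B3LYP-D3(BJ)/6-31G(d), 11.4 kcal/mol at ωB97X-D/def2-SVP and 10.2 kcal/mol at ωB97M-V/def2-TZVP. Two of these I set against the geometry's own level. Going from B3LYP-D3(BJ)/def2-SVP to B3LYP/6-31G(d)//B3LYP-D3(BJ)/def2-SVP, in electronic energy in the gas phase, raises the barrier, counted from the reactant at its lowest located minimum, by 1.4 kcal/mol. Going from B3LYP-D3(BJ)/def2-SVP to B3LYP-D3(BJ)/6-31G(d)//B3LYP-D3(BJ)/def2-SVP, in electronic energy in the gas phase, moves the barrier, counted from the reactant at its lowest located minimum, by 0.3 kcal/mol, which counts as about the same.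

Where does the step lead? The ring closure has a -27.1 kcal/mol reaction energy in electronic energy between the minima at the two ends of the path at ωB97M-V/def2-TZVP//B3LYP-D3(BJ)/def2-SVP in the gas phase. The same closure has a -22.6 kcal/mol reaction energy in electronic energy between the minima at the two ends of the path at B3LYP-D3(BJ)/def2-SVP in the gas phase.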